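`[CH:5]#[N+:1][CH2-:8].CC(=O)N[C:3](C)=[CH2:6]>>CC(=O)N[C@@:3]1(C)[CH:5]=[N:1][CH2:8][CH2:6]1`

`[CH:5]#[N+:1][CH2-:8].C[C:3](C=O)=[CH2:6]>>C[C@@:3]1(C=O)[CH:5]=[N:1][CH2:8][CH2:6]1`

The two reactions shown share their class: either one, taken from left to right as drawn, is a 1,3-dipolar cycloaddition of a nitrile ylide to an alkene.

The single change between the two structures is the group on C3: an acetamido group in the acetamido member, a formyl group in the formyl member. On the left-hand side of either reaction stand two separate molecules. One is the nitrile ylide, the same in both members, with C5 triply bonded to N1, a formal positive charge on N1 and a formal negative charge on C8. The other is the alkene, in which C3 is doubly bonded to the methylene carbon C6. The right-hand side is one uncharged molecule, built on a five-membered ring with one nitrogen among its members. That ring runs through C3, C5, N1, C8 and C6. Two bonds are new on the right-hand side: C5-C3 forms, and C8-C6 forms. C3-C6 drops to a single bond, and the carbon-nitrogen triple bond of the ylide appears as a double bond. The changed group sits directly on C3, an atom whose bonds change. On the left-hand side, that atom is a carbon of the alkene double bond; on the right-hand side, it is the ring carbon bonded to C5 and C6. The acetamido group is attached to it through its nitrogen, the formyl group through its carbon.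

What is compared throughout is the electronic reaction energy at B3LYP-D3(BJ)/def2-SVP; right-hand side less left-hand side, taken between the separate, relaxed molecules of the two sides: that is either member's reaction energy; lower means further towards the negative; at 1.0 kcal/mol or less apart, two reaction energies are too close to call; the four numbers rest on the structures optimised in the gas phase.

For the reaction energy in the gas phase the calculation returns -65.7 kcal/mol for the acetamido member and -64.5 kcal/mol for the formyl member: the acetamido member is lower in reaction energy by 1.2 kcal/mol.

Taken in a conductor-like polarizable continuum model of toluene, the reaction energy is -65.7 kcal/mol in the acetamido member's case and -64.2 kcal/mol in the formyl member's; the acetamido member's reaction energy is the lower of the two, by 1.5 kcal/mol.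

The difference, the formyl member's reaction energy less the acetamido member's, is itself a reaction energy: that of a formal exchange, the formyl member's reaction run forwards and the acetamido member's run backwards.

As the medium changes, the acetamido member's reaction energy shifts by 0.0 kcal/mol, the formyl member's by +0.3 kcal/mol; that takes the difference from +1.2 kcal/mol to +1.5 kcal/mol: a change of 0.3 kcal/mol.

For this class the count runs over 149 pairs, which draw on 176 reactions: a pair's difference changes by a median of 0.2 kcal/mol, against 0.3 kcal/mol for a reaction energy alone, both as sizes; in eight pairs out of ten the change is 0.3 kcal/mol or less; 115 pairs can be ranked in the gas phase, and in the conductor-like model of toluene the ranking is unchanged in 113, reversed in none and lost, as too close, in 2; that count includes this pair.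

If a further pair from the class is to be judged, carry the difference in the gas phase over unchanged; eight times out of ten the difference in the conductor-like model of toluene lies within 0.3 kcal/mol of that; in 113 of the 115 ranked pairs the lower member stays the same; single reaction energies are shifted more, but less than twice as much: 0.3 kcal/mol against 0.2 kcal/mol in the median; what is measured is the change of medium, not the error of the continuum model.

In this pair the difference changes by 0.3 kcal/mol, within the rule's 0.3 kcal/mol; the ranking is the same both times: the acetamido member lies lower in the gas phase and in the conductor-like model of toluene.

How often such an estimate holds was counted on some computed cases of the class; for further cases it may hold less often.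

With the geometries unchanged, a better level, ωB97M-V/def2-TZVP, gives gas-phase reaction energies of -73.5 kcal/mol for the acetamido member and -71.4 kcal/mol for the formyl member.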